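`COC(=O)[C:1]#[N+:5][S-:7].CC(C)(C)C(=O)[CH:4]=[CH2:6]`

Let us begin with what the board shows. C1 carries the ester group and is bonded to N5, and N5 is bonded to S7, which bears the negative formal charge. On the other partner, C4 carries the tert-butyl ketone group, and C6 is the bare methylene end of the double bond. We write the step out: `COC(=O)[C:1]#[N+:5][S-:7].CC(C)(C)C(=O)[CH:4]=[CH2:6]>>COC(=O)[C:1]1=[N:5][S:7][C@H:4](C(=O)C(C)(C)C)[CH2:6]1`. As drawn, from left to right, this step is a 1,3-dipolar cycloaddition of a nitrile sulfide to an alkene. We mark C1-C6 and S7-C4 as new bonds, C6-C4 drops to a single bond, and C1-N5 drops to a double bond. The product is a ring of five atoms.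

The forecaster reasoned that the ester group and the acyl group would leave both partners poor in electrons, so the orbital match should be imperfect. It judged that a nitrile sulfide should still be a high-energy dipole with a small gap, and that the barrier should be low. It argued that the unstable dipole should give a ring with ordinary carbon-sulfur and carbon-carbon single bonds and a conjugated imine, and that the reaction energy should be strongly negative.

We turn to the energies now. Unless something else is named, an energy here is an electronic energy at ωB97M-V/def2-TZVP on geometries from B3LYP-D3(BJ)/def2-SVP in the gas phase, and a barrier is counted from the separated molecules. The calculation finds a barrier of 2.1 kcal/mol in electronic energy above the separated molecules at ωB97M-V/def2-TZVP//B3LYP-D3(BJ)/def2-SVP in the gas phase. As to the height of this saddle point, the blind forecast of 11.0 kcal/mol for the barrier in electronic energy above the separated molecules at ωB97M-V/def2-TZVP//B3LYP-D3(BJ)/def2-SVP in the gas phase lies 8.9 kcal/mol over the calculated value.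

Let us walk through the kinds of energy from that bare number. Next on the board comes a barrier of 3.0 kcal/mol in electronic energy with zero-point energy above the separated molecules at ωB97M-V/def2-TZVP//B3LYP-D3(BJ)/def2-SVP in the gas phase. Beside it we write a barrier of 2.7 kcal/mol in enthalpy above the separated molecules at ωB97M-V/def2-TZVP//B3LYP-D3(BJ)/def2-SVP in the gas phase. The quantity of activation that fixes the rate constant of a step is the height of the saddle point above its starting state at a given temperature and standard state. The harmonic entry is a barrier of 15.6 kcal/mol in free energy (harmonic, 1 atm) above the separated molecules at ωB97M-V/def2-TZVP//B3LYP-D3(BJ)/def2-SVP in the gas phase. The low modes give us a barrier of 16.8 kcal/mol in free energy (low modes after Grimme, 1 atm) above the separated molecules at ωB97M-V/def2-TZVP//B3LYP-D3(BJ)/def2-SVP in the gas phase. With the standard state changed, the board holds a barrier of 13.7 kcal/mol in free energy (harmonic, 1 M) above the separated molecules at ωB97M-V/def2-TZVP//B3LYP-D3(BJ)/def2-SVP in the gas phase and a barrier of 14.9 kcal/mol in free energy (low modes after Grimme, 1 M) above the separated molecules at ωB97M-V/def2-TZVP//B3LYP-D3(BJ)/def2-SVP in the gas phase.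

So far every barrier starts from the separated molecules. Now we shift our starting point, and we read a barrier of 11.5 kcal/mol in electronic energy above the complex of the two partners at ωB97M-V/def2-TZVP//B3LYP-D3(BJ)/def2-SVP in the gas phase. The entry with the low modes is a barrier of 12.2 kcal/mol in free energy (low modes after Grimme, 1 atm) above the complex of the two partners at ωB97M-V/def2-TZVP//B3LYP-D3(BJ)/def2-SVP in the gas phase. How far apart do the two zeros lie? Counted from the complex of the two partners the barrier in electronic energy at B3LYP-D3(BJ)/def2-SVP in the gas phase is 12.3 kcal/mol higher than counted from the separated molecules. One caution: in a basis of this size each partner borrows the other's basis functions once the two are close, which lowers the complex and the transition state by a few kcal/mol against the separated molecules (basis-set superposition).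

Where does the step lead? The path closes with a reaction energy in electronic energy between the minima at the two ends of the path at ωB97M-V/def2-TZVP//B3LYP-D3(BJ)/def2-SVP in the gas phase that comes to -48.0 kcal/mol. We also note a reaction energy in electronic energy between the minima at the two ends of the path at B3LYP-D3(BJ)/def2-SVP in the gas phase that comes to -36.3 kcal/mol. The two sides give a reaction energy in electronic energy between the separate, relaxed molecules of the two sides at ωB97M-V/def2-TZVP//B3LYP-D3(BJ)/def2-SVP in the gas phase that comes to -58.8 kcal/mol. The blind forecast of -48.0 kcal/mol for the reaction energy in electronic energy between the separate, relaxed molecules of the two sides at ωB97M-V/def2-TZVP//B3LYP-D3(BJ)/def2-SVP in the gas phase lies 10.8 kcal/mol over the calculated value.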